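As drawn in `FC(F)(F)[C:4]1=[CH:5][C@@H:7](c2ccccc2)[O:9]1>>FC(F)(F)[C:4](/[CH:5]=[CH:7]/c1ccccc1)=[O:9]`, a phenyl group and one hydrogen sit on the saturated ring carbon C7, and a trifluoromethyl group sits on the ring carbon C4. C5, the third ring carbon, stands between them and bears one hydrogen, and the ring oxygen O9 is joined to both C4 and C7. The reactant is a four-membered ring of three carbons and one oxygen, with its one carbon-carbon double bond next to the oxygen. Its saturated carbon is a stereogenic centre, drawn as one enantiomer. The reaction breaks O9-C7, and the ring opens at that bond. In the same step O9-C4 rises to a double bond, C4-C5 drops to a single bond and C5-C7 rises to a double bond. The product is an open-chain ketone in which O9 is the carbonyl oxygen on C4 and C7 is no longer a stereogenic centre; across the new carbon-carbon double bond, C4 and the phenyl group stand on opposite sides.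

54 reactions that we have computed ourselves make up a card (the numbers of one class's reactions, counted together) of this reaction's class: each is, as drawn, a four-electron ring opening of a 2H-oxete; these reactions all start from a 2H-oxete with a group at position 2, the saturated carbon, a 3-methyl or 4-methyl-2H-oxete with a group at position 2, a 2-methyl-2H-oxete with a group at position 3 or 4, or a 2H-oxete with a trifluoromethyl group at position 4 and a group at position 2; for each the path counted is the one that forms the new stereogenic double bond in the (E) form. Measured from the minimum at the reactant end of the path, every barrier here is an electronic energy at ωB97M-V/def2-TZVP//B3LYP-D3(BJ)/def2-SVP in the gas phase. The card's barriers: median 21.2 kcal/mol; eight in ten from 15.2 kcal/mol to 27.5 kcal/mol. The card checks itself: one member is left out and estimated by the median of the rest, and so each in turn; the mean miss is 3.9 kcal/mol, and for 31% of the members the estimate comes within two kcal/mol. Made without this reaction, the estimate is 21.3 kcal/mol. The calculation on this reaction itself puts the barrier at 19.1 kcal/mol. This barrier lies inside the span in which eight of ten of the card's barriers lie. The estimate stands 2.2 kcal/mol too high, which is smaller than the 3.9 kcal/mol that the card errs by on the mean. At the saddle point, O9-C7 spans 1.96 Å to 2.01 Å over the card's middle eight tenths, is estimated at 1.98 Å and calculated at 1.99 Å.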